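Which bonds change when this azine meets this alkyne, and how high is the barrier of the step? At the reacting carbons of `C[c:3]1[n:9][n:4][cH:2][n:11][n:8]1`, C3 carries a methyl group and C2 a hydrogen; at those of `CS[C:6]#[CH:10]`, C6 carries a methylthio group and C10 a hydrogen. The drawn product is `CS[C:6]1=[CH:10][C@:3]2(C)[N:9]=[N:4][C@H:2]1[N:11]=[N:8]2`. As drawn, from left to right, this step is a Diels-Alder reaction of an azine with an alkyne. In the six-membered azine ring, C3 stands between N8 and N9, C2 stands between N4 and N11, and the links N9-N4 and N8-N11 complete the ring. C6 and C10 are joined by the triple bond of the alkyne. Two bonds form: C3-C10 and C2-C6. C10-C6 drops to a double bond. C3-N8, C3-N9, N11-C2 and N4-C2 each drop to a single bond. N8-N11 and N9-N4 each rise to a double bond. New in the product is a bicyclic frame: C3 and C2 are its bridgeheads, linked by three two-atom bridges, one of carbon and two of nitrogen. C3 now bears the methyl group, C10 and two nitrogens; C2 bears the hydrogen, C6 and two nitrogens. Both barriers count from the separated molecules, at B3LYP-D3(BJ)/def2-SVP in the gas phase, with geometries and harmonic frequencies of that level; in this class two molecules meet at the saddle point. No vibration is ever at rest; what all of them keep at absolute zero is the zero-point energy, and its change enters the barrier. This step has an electronic barrier of 12.9 kcal/mol; with zero-point energy it stands at 14.0 kcal/mol: a correction of +1.1 kcal/mol. Among 182 steps of this class the correction runs from +0.8 kcal/mol to +1.5 kcal/mol in four cases of five, with +1.1 kcal/mol as its median; the step told here lies inside that range. With only the electronic barrier of a further step in hand: add 1.1 kcal/mol, keep 0.4 kcal/mol as margin; at least four of five counted steps lay inside. Here: 14.0 kcal/mol by the sum, 14.0 kcal/mol by the calculation: 0.0 kcal/mol apart, inside the margin.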